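`FC(F)(F)[C:9]#[N+:5][O-:2].C[C:1]1=[CH:8]CCCC1=O`

Let us draw the ring of five reacting atoms on the board: C9, N5, O2, C1 and C8. The chain C9, N5, O2 comes from the first molecule, and the pair C1, C8 comes from the ring double bond of `C[C:1]1=[CH:8]CCCC1=O`. C1 carries the methyl group and stands next to the ketone carbon; C8 carries a hydrogen. Two bonds form, C9-C8 and O2-C1, C9-N5 drops to a double bond, and C8-C1 drops to a single bond.

Now we make one change, and it is the group on C9. In one member that group is trifluoromethyl, in `[O-:2][N+:5]#[C:9]C(F)(F)F`; in the other it is vinyl, in `C=CC#[N+][O-]`. The partner with the six-membered ring stays as drawn. The group sits directly on an atom that gains a bond, inside our ring of five.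

What does this one change do to the barrier? What does it do at the reacting atoms, and where does the step end?

We need a common footing for the energies: barriers are counted from the separated molecules; unless something else is named they are given in electronic energy, in the gas phase, at ωB97M-V/def2-TZVP//B3LYP-D3(BJ)/def2-SVP. For our pair, going from the trifluoromethyl member to the vinyl member raises the barrier in electronic energy above the separated molecules at ωB97M-V/def2-TZVP//B3LYP-D3(BJ)/def2-SVP in the gas phase by 3.2 kcal/mol, from 10.7 kcal/mol to 13.9 kcal/mol.

Let us go to the two transition states, and fix our terms for them: by bond order is meant the Wiberg bond order in the IAO basis, by charge the IAO charge, at B3LYP-D3(BJ)/def2-SVP. Where does each one sit on the way from the separated molecules to the product? The transition state is early in both members.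

We take C9-C8 now, the new bond at the atom that carries the group, and then O2-C1 at the other end of the chain. How far has each come in the two members, and what of the two alkene carbons? The two members are about the same in the share of its change in bond order that C9-C8 has made, the share of its change in bond order that O2-C1 has made, the charge on C8 and the charge on C1, all at the transition state.

Within the vinyl member, which of the two new bonds has come further? C9-C8 is further along than O2-C1 at the transition state of the vinyl member.

Back to the atom that carries the group, and its charge. The charge on C9 at the transition state of the vinyl member, 0.03 e, is more positive than that at the transition state of the trifluoromethyl member, -0.06 e. At the other end of the chain, the calculation shows O2 with a charge of -0.28 e at the transition state of the trifluoromethyl member, beside O2 with a charge of -0.30 e at the transition state of the vinyl member.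

Where does the step end for each member? The reaction energy in electronic energy between the separate, relaxed molecules of the two sides at ωB97M-V/def2-TZVP//B3LYP-D3(BJ)/def2-SVP in the gas phase for the trifluoromethyl member, -52.2 kcal/mol, is lower than that for the vinyl member, -46.6 kcal/mol.

And what of the barrier pair at the level that produced the geometries? The barrier in electronic energy above the separated molecules at B3LYP-D3(BJ)/def2-SVP in the gas phase for the vinyl member, 8.7 kcal/mol, is higher than that for the trifluoromethyl member, 4.8 kcal/mol.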